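The structures come first: `[CH2:3](OC(=O)c1ccccc1)[C@@H:7]([O:8][C:9](C)=[O:2])/C=C1/C=CC(O1)=O>>[O:8]=[C:9](C)[OH:2].c1(ccccc1)C(=O)O/[CH:3]=[CH:7]/C=C1\OC(=O)C=C1`. The forecaster reasoned that the carbonyl oxygen O2 of the acetate should reach back and pull H3 from C3, and that O8-C7 should break as a new double bond appears between C3 and C7, with C9-O2 dropping to a single bond and C9-O8 rising to a double bond. It expected the alkyl-oxygen bond to stretch first and the proton to move later. The forecaster pictured an ion-pair-like transition state with a developing acetate and positive charge at C7.

The forecaster judged that this charge would find help, since C7 was read as secondary and allylic. The charge should spread into the neighbouring exocyclic double bond and gain some donation from the ring oxygen. The forecaster reasoned that the lactone carbonyl and the benzoyloxy group on C3 would withdraw electrons and oppose that charge. It thought a slightly more acidic H3 and the extended conjugation of the product would recover part of the penalty. The forecaster concluded that the allylic help would temper the barrier.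

The forecaster expected O8-C7 to be far advanced, since the leaving group should depart ahead of the proton and the allylic centre should tolerate this. It expected C3-H3 to be only moderately stretched.

As drawn, the step is a loss of acetic acid from an acetate. Both energies and geometries were computed with OrbMol v2, a neural network potential. The potential approximates ωB97M-V/def2-TZVPD. Every electronic energy carries a correction from a small network taught on related steps at the potential's target DFT level. The measure is gas-phase electronic energy, from the minimum on the reactant side.

Now the climb itself. The calculation shows an activation barrier of 49.7 kcal/mol. The blind guess of 42.0 kcal/mol for the barrier lies 7.7 kcal/mol under the calculated value. The step as a whole carries a 4.3 kcal/mol reaction energy, between the minima at either end, the products staying together as one complex. The barrier belongs to a single initial conformer.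

Next come the bonds. Wiberg bond orders stem from GFN2-xTB. At the acetate carbon, C9 carries a C9-O2 bond order of 1.39 in the transition structure and a C9-O8 bond order of 1.51. The two carbons C7 and C3 share a C7-C3 bond order of 1.32. The atoms O2 and H3 share an O2-H3 bond order of 0.36, with O2-H3 at 1.32 Å at the transition state. The acetic acid on the product side has an O2-H3 separation of 0.97 Å in the path's last minimum.

The carbon-oxygen bond that breaks shows an O8-C7 bond order of 0.23 at the saddle point. Its lengths are an O8-C7 distance of 1.45 Å at the reactant end of the path and an O8-C7 distance of 2.12 Å at the transition state. The guess of 2.25 Å for O8-C7 is 0.13 Å longer than the calculated value.

The remaining bond shows a C3-H3 bond order of 0.46. Its lengths are a C3-H3 distance of 1.09 Å at the reactant end and a C3-H3 distance of 1.30 Å at the transition state. The forecast of 1.27 Å for C3-H3 is 0.03 Å shorter than the calculated value. Zero-point energy is not part of the electronic energies, and a hydrogen moves in this step.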